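Which bonds have to be made and broken in `CC[CH:6]=[N+:2]=[N-:4].FC(F)(F)[C:7]#[CH:1]>>CC[C@H:6]1[N:2]=[N:4][CH:1]=[C:7]1C(F)(F)F`, and what becomes of its barrier from one calculation to another?

Start with the bonds to be made: C6-C7 and N4-C1 are the two that form, and what changes elsewhere is bond order, with every atom staying attached to its neighbours.

As drawn, from left to right, this step is a 1,3-dipolar cycloaddition of a diazo compound to an alkyne.

Take the two molecules in turn. The diazo compound is built on a chain of three atoms, C6, N2 and N4. C6 carries one hydrogen and an ethyl group and is drawn with a double bond to N2. N2 carries the formal positive charge. N4, the terminal atom of the chain, carries the formal negative charge, and N2-N4 is drawn as a double bond on both sides of the arrow.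

The alkyne has a triple bond, C7-C1. C1 is its terminal carbon and bears one hydrogen. C7 is its internal carbon and bears the trifluoromethyl group.

Now look at how the drawing pairs the atoms. C6, the carbon end of the diazo chain, meets C7, the carbon with the trifluoromethyl group. N4, the nitrogen end, meets C1, the carbon with the hydrogen. At the saddle point the reacting atoms form a ring of five atoms.

The product has a five-membered ring, closed by the two new bonds. In it, C6-N2 is a single bond and C7-C1 is a double bond. C6 is a saturated ring carbon, drawn as a stereocentre, with its hydrogen and ethyl group. The formal charges are gone.

Gas phase, electronic energies, barriers from the separated molecules; the geometries come from B3LYP-D3(BJ)/def2-SVP.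

This step's barrier reads 7.5 kcal/mol at M06-2X/def2-TZVP and 6.6 kcal/mol at ωB97M-V/def2-TZVP, a move by -0.9 kcal/mol.

The class's own record, 226 steps computed alike: a median move of -1.9 kcal/mol, eight of ten from -2.4 kcal/mol to -1.4 kcal/mol: this step lies over the upper end of that span.

Add the class's median to a barrier at M06-2X/def2-TZVP: in eight of ten or more of these steps the sum lay within 0.5 kcal/mol of the barrier at ωB97M-V/def2-TZVP; on a next step of the class allow for as much.

For this step the sum did not come within the allowance: 5.6 kcal/mol, 1.0 kcal/mol from its barrier at ωB97M-V/def2-TZVP.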